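`C[N:5](/[CH:4]=[N:9]\[C-:6]=[NH2+])[CH:7](C)C`

An isopropyl group sits on N5 in the reactant `C[N:5](/[CH:4]=[N:9]\[C-:6]=[NH2+])[CH:7](C)C`, and N5 also carries a methyl group and C4. C4 bears one hydrogen and stands in a double bond to N9, and N9 is bonded to C6. C6 itself has a formal negative charge and a double bond to a nitrogen that carries two hydrogens and a formal positive charge. The isopropyl carbon attached to N5 is labelled C7. In the product `C/[N:5]=[CH:4]/[N:9]=[C:6](/N)[CH:7](C)C` that same isopropyl group sits on C6, beside an amino group, and N5 carries the methyl group alone. C6 stands there in a double bond to N9, and C4 keeps its hydrogen. The product as drawn has no formal charges. Comparing the two drawings, C7-C6 forms and C7-N5 breaks. C4-N5 and N9-C6 rise to double bonds, and C4-N9 and the bond from C6 to the amino nitrogen drop to single bonds. The isopropyl group thus moves from N5 to C6 along the chain N5, C4, N9, C6, and the other groups stay on their atoms.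

As a convention, barriers are counted from the minimum at the reactant end of the path; unless something else is named they are given in electronic energy, in the gas phase, at B3LYP-D3(BJ)/def2-SVP. Likewise, bond orders are Wiberg bond orders in the IAO basis. The atoms to watch on the path are C7, N5 and C6: at 3% of the stretch of the path in which the bonds change the electronic energy at B3LYP-D3(BJ)/def2-SVP in the gas phase is 16.2 kcal/mol above the minimum at the reactant end of the path, with C7-C6 at 2.74 Å (bond order 0.05), C7-N5 at 1.66 Å (0.89). Where on the path does the transition state lie? The transition state lies at 39% of the stretch of the path in which the bonds change. And how far have the two bonds on C7 moved by that point? The two forming and breaking bonds have made 49% of their change in bond order at the transition state, on average: by that measure (under 40% early, over 60% late) it is central; where it lies on the way, in per cent of the stretch, is another measure. How high does the path climb to reach it? The computed climb comes out as a barrier in electronic energy above the minimum at the reactant end of the path at B3LYP-D3(BJ)/def2-SVP in the gas phase that comes to 54.9 kcal/mol. Beside it stands a barrier in electronic energy above the minimum at the reactant end of the path at ωB97M-V/def2-TZVP//B3LYP-D3(BJ)/def2-SVP in the gas phase that comes to 59.7 kcal/mol. Along the path the bonds change in one stage. Returning to C7, N5 and C6, at 97% of the stretch of the path in which the bonds change the electronic energy at B3LYP-D3(BJ)/def2-SVP in the gas phase is 5.3 kcal/mol above the minimum at the reactant end of the path, with C7-C6 at 1.86 Å (bond order 0.86), C7-N5 at 2.67 Å (0.02). The point at 97% of that stretch is not the path's end: its energy stands 36.5 kcal/mol above the minimum at the product end of the path. In the calculation the step has a -31.2 kcal/mol reaction energy in electronic energy between the minima at the two ends of the path at B3LYP-D3(BJ)/def2-SVP in the gas phase.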